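The one bond that has to break in `O=[N+]([O-])c1ccc([C:3]2=[CH:2][C:9](=O)[C@H:4]2Cl)cc1>>O=[N+]([O-])c1ccc(/[C:3]([CH:2]=[C:9]=O)=[CH:4]/Cl)cc1` is C9-C4, and no bond forms between atoms that start out unlinked. Three other bonds change order. C9-C2 rises to a double bond, C3-C4 rises to a double bond, and C2-C3 drops to a single bond.

Reading the left side, I see a cyclobutenone: a four-membered ring with a ketone carbonyl in it and one double bond in the ring. C9 is the carbonyl carbon, bonded to C2 and to C4. C2 carries one hydrogen and has its double bond to C3. C3 carries the para-nitrophenyl group. C4 carries the chlorine and one hydrogen, and it is the one stereocentre of the reactant as drawn.

The right side is a vinylketene, and the ring is gone. C9 has double bonds to oxygen and to C2, C2 has a single bond to C3, and C3 has a double bond to C4. C4 keeps its chlorine and its hydrogen, and it is an alkene carbon now. The bookkeeping of the drawing takes two arrows: one from C9-C4 into C3-C4, and one from C2-C3 into C9-C2. The oxygen stays on C9 on both sides, and the aryl ring and its nitro group carry none of the bonds that change. One molecule goes in and one comes out with the same atoms, so this is an isomerisation.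

What does it cost to open this ring?

Energies are electronic, at B3LYP-D3(BJ)/def2-SVP; the barrier is counted from the minimum at the reactant end of the path; each number in a solvent rests on single points at the gas-phase geometries and is set against the gas phase; 0.5 kcal/mol or less counts as about the same. The saddle point in question is the one on the path that breaks C9-C4. The calculation finds a barrier of 32.3 kcal/mol in the gas phase. In the conductor-like model acetonitrile raises the barrier by 1.9 kcal/mol and toluene raises it by 1.0 kcal/mol. In SMD acetonitrile raises the barrier by 2.3 kcal/mol and toluene raises it by 1.5 kcal/mol. For each solvent the two continuum models, the conductor-like one and SMD, give barriers within 0.5 kcal/mol of each other.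

By charge is meant the IAO charge. The labelled atoms are the carbons of the ring in the reactant as drawn, C2, C3, C4 and C9, and the bonds that change at them are C9-C4, C9-C2, C3-C4 and C2-C3. The labelled atoms bear 0.24 e more charge, whatever its sign, at the transition state than at the reactant end of the path. Take 100 steps computed alike whose labelled atoms bear over 0.10 e more charge, signs aside, at the transition state: acetonitrile in the conductor-like model lowers the barrier in 64 of them, leaves it about the same in 20 and raises it in 16; this step is among the 16 with the higher barrier; in SMD acetonitrile raises this step's barrier.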